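At the transition state of this step, which forming bond is the shorter?

The step as drawn: `C(Oc1c(cc(C(C)C)c(c1)C)S(=O)(n1cnc(c1)C)=O)[C:3]#[CH:2].c1(ccc(F)cc1)C[N:4]=[N+:1]=[N-:5]>>c1c(S(=O)(=O)n2cc(nc2)C)c(OC[c:3]2[cH:2][n:4]([n:1][n:5]2)Cc2ccc(F)cc2)cc(c1C(C)C)C`. The drawing shows a cycloaddition of an azide to a terminal alkyne that gives the 1,4-triazole.

Read the labels first. The substrate ends in a carbon-carbon triple bond. C2 is the terminal carbon and carries the hydrogen; C3 is the inner carbon and carries a methylene group. That methylene is joined through oxygen to a benzene ring, which also bears an isopropyl group, a methyl group and a sulfonyl group. The sulfur of that sulfonyl group is bonded to a nitrogen of a methylimidazole ring. In the fluorobenzyl azide the chain runs N4, N1, N5: N4 carries the fluorobenzyl group, N1 in the middle has the formal plus charge, and N5 at the terminus has the formal minus charge. N4-N1 and N1-N5 are both drawn as double bonds.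

C2-N4 and C3-N5 form, nothing breaks as drawn, and the product holds a new five-membered ring.

Open questions. How long are the forming bonds at the transition state? How much of the triple bond and of the azide's double bonds is left there? How high is the barrier, and where does the step end? Behind both geometries and energies stands a neural network potential, OrbMol v2. The potential aims to copy ωB97M-V with def2-TZVPD. Energies and geometries both include a correction from a small network trained on similar steps at the potential's target DFT level.

Lengths now. C2-N4 in the transition structure, 2.11 Å, is shorter than C3-N5, 2.21 Å. For comparison, I note C2-N4 at 1.34 Å at the path's end and C3-N5 measuring 1.36 Å at the product end.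

Next, how far each bond has changed. A note for later me: GFN2-xTB yielded the Wiberg bond orders and the charges. The forming bonds carry a bond order of 0.26 for C2-N4 at the saddle point and a bond order of 0.24 for C3-N5. Between the alkyne carbons sits a bond order of 2.60 for C2-C3. Along the azide chain I have a bond order of 1.47 for N4-N1 and a bond order of 2.10 for N1-N5.

Last come the energies. For these notes, barriers count from the separated molecules, in gas-phase electronic energy. The calculation finds a 10.3 kcal/mol barrier for this step. For the step as a whole it finds an energy of reaction of -85.8 kcal/mol between the separate, relaxed molecules of the two sides. One starting conformer underlies the barrier.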